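How high is the barrier when this ring moves? Turn to the drawing. `c1cc(cc[c:6]1[C@@:4]1([OH:2])[CH2:7][CH2:3][C@@H:8]([CH2:1][CH2:5]1)[CH2:9]CCC(c1ccc(F)cc1)=O)Cl` You see a ring of six carbons, C8-C3-C7-C4-C5-C1, and that ring is the moving part. C8 carries a chain through C9, and the chain ends in a ketone bearing a fluorophenyl ring. C4 carries the hydroxyl O2 and, through C6, a chlorophenyl ring. What does the ring do? The step is a cyclohexane ring leaving its chair. Which chair do you start from? The chair is the one in which C9 on C8 is equatorial, O2 on C4 is axial and C6 on C4 is equatorial. The path starts from this chair, which need not be the lower one. Where do the numbers come from? OrbMol v2 (a neural network potential) yielded geometries and energies.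

The forecaster began from the unsubstituted ring, which had to pass through a strained half-chair-like region with several torsions squeezed toward eclipsing. It took the chain on C8 as a passenger that stayed pseudo-equatorial, its carbonyl and fluorinated ring too remote to matter unless the chain folded, and it assumed no fold. C4 drew its attention instead: the small axial oxygen suffered only mild contacts with axial hydrogens on the C3 and C1 sides, and the twist form relieved these a little, as it eased the contacts of the aryl group with the ring bonds. Against that, a fully substituted carbon resisted torsional change, and the aryl group had to hold its orientation as C5 and C7 moved. The forecaster judged that these effects nearly cancelled, leaving a small net benefit to the twisted geometry. It therefore placed the barrier slightly below the parent value and the twist-boat a little lower than in the parent ring. With C9 and C6 both able to stay in outward positions across the ring, it foresaw no severe flagpole contact.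

What did the calculation find? A chair stands at the start and a twist-boat at the end. The scale is gas-phase electronic energy, from the starting minimum. The ring must cross a barrier of 10.8 kcal/mol. The barrier is that of one starting conformer. On the barrier the forecaster named 10.3 kcal/mol, which is 0.5 kcal/mol too low. The second minimum sits 7.5 kcal/mol above the first. For end minus start the guess was 5.2 kcal/mol, 2.3 kcal/mol too low. The twist-boat has a return barrier of 3.3 kcal/mol. The potential approximates ωB97M-V in def2-TZVPD. How far does the ring pucker along the way? The total pucker of the ring reads 0.58 Å at the transition state, against 0.56 Å in the chair and 0.74 Å in the twist-boat. The inverted chair lies beyond this step and was not computed.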